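Let us put the step on the board and read it group by group: `C[C:6]([CH3:9])=[CH:7][C-:5](C)[N+:10]#[C:1]c1cccc(F)c1>>C[C:6](=[CH2:9])/[CH:7]=[C:5](C)\[N:10]=[CH:1]\c1cccc(F)c1`. On the left, H9 sits on C9, a methyl carbon attached to C6, and C6 carries a second methyl group. C6 is double-bonded to C7, which holds one hydrogen. C7 is joined to C5, which bears a methyl group and the formal negative charge. C5 is joined to N10, which bears the formal positive charge, and N10 is triple-bonded to C1. On C1 stands a phenyl ring with a fluorine in the meta position. On the right, both formal charges are gone, and C1 holds the former H9 beside its ring.

So the drawing tells us which bonds must change. The H9-C9 bond breaks and H9-C1 forms. C9-C6 rises to a double bond, C7-C5 rises to a double bond, C6-C7 drops to a single bond, and N10-C1 drops from a triple to a double bond.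

As drawn, from left to right, this step is a [1,6] shift of hydrogen from a methyl group, cis to the dipole on the far carbon of the vinyl group, to the nitrile carbon of a C-vinyl nitrile ylide, giving a 2-azatriene.

Two questions stay open on the board. How high is the saddle point for this hydrogen transfer, and how much does that number differ from one level to another? We optimise the saddle point and the minima on both sides at B3LYP-D3(BJ)/def2-SVP, and every other level is a single point on those structures. Here the level is B3LYP-D3(BJ)/def2-SVP in the gas phase, energies are told in electronic energy and a barrier is measured from the reactant at its lowest located minimum, save where something else is named.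

We take the shifts in turn, and we keep to one order of levels from here on. For the level that changes the basis set alone, with B3LYP-D3(BJ)/def2-SVP as the reference, B3LYP-D3(BJ)/6-31G(d)//B3LYP-D3(BJ)/def2-SVP moves the barrier, counted from the reactant at its lowest located minimum, by no more than 0.5 kcal/mol, in electronic energy in the gas phase: the two values count as about the same. For the next level, with another functional and another basis set, with B3LYP-D3(BJ)/def2-SVP as the reference, M06-2X/6-311+G(d,p)//B3LYP-D3(BJ)/def2-SVP gives a barrier, counted from the reactant at its lowest located minimum, that is 4.4 kcal/mol higher, in electronic energy in the gas phase. For the level after that, with B3LYP-D3(BJ)/def2-SVP as the reference, PBE0-D3(BJ)/def2-TZVP//B3LYP-D3(BJ)/def2-SVP moves the barrier, counted from the reactant at its lowest located minimum, by no more than 0.5 kcal/mol, in electronic energy in the gas phase: the two values count as about the same. And for the remaining level on the board, with B3LYP-D3(BJ)/def2-SVP as the reference, ωB97X-D/def2-TZVP//B3LYP-D3(BJ)/def2-SVP gives a barrier, counted from the reactant at its lowest located minimum, that is 3.3 kcal/mol higher, in electronic energy in the gas phase.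

How high, then, does the saddle point stand at each level? One set of structures, the saddle point and the minima on both sides as optimised at B3LYP-D3(BJ)/def2-SVP, gives a barrier in electronic energy above the reactant at its lowest located minimum in the gas phase of 10.5 kcal/mol at B3LYP-D3(BJ)/def2-SVP, 11.0 kcal/mol at B3LYP-D3(BJ)/6-31G(d), 14.9 kcal/mol at M06-2X/6-311+G(d,p), 10.0 kcal/mol at PBE0-D3(BJ)/def2-TZVP and 13.8 kcal/mol at ωB97X-D/def2-TZVP.

Now the other end of the path: what separates the reactant from the product? We start from a reaction energy that comes to -25.3 kcal/mol in electronic energy between the reactant and the product, each at its lowest located minimum at B3LYP-D3(BJ)/def2-SVP in the gas phase. Beside it we write a reaction energy that comes to -26.2 kcal/mol in electronic energy between the reactant and the product, each at its lowest located minimum at B3LYP-D3(BJ)/6-31G(d)//B3LYP-D3(BJ)/def2-SVP in the gas phase. The next line on the board has a reaction energy that comes to -26.9 kcal/mol in electronic energy between the reactant and the product, each at its lowest located minimum at M06-2X/6-311+G(d,p)//B3LYP-D3(BJ)/def2-SVP in the gas phase. Under that comes a reaction energy that comes to -25.8 kcal/mol in electronic energy between the reactant and the product, each at its lowest located minimum at PBE0-D3(BJ)/def2-TZVP//B3LYP-D3(BJ)/def2-SVP in the gas phase. The remaining line has a reaction energy that comes to -25.5 kcal/mol in electronic energy between the reactant and the product, each at its lowest located minimum at ωB97X-D/def2-TZVP//B3LYP-D3(BJ)/def2-SVP in the gas phase.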